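`[N-:8]=[N+:5]=[O:6].CC(C)O[CH:9]=[CH2:2]>>CC(C)O[C@@H:9]1[O:6][N:5]=[N:8][CH2:2]1`

`[N-:8]=[N+:5]=[O:6].C1CC1[CH:9]=[CH2:2]>>C1CC1[C@@H:9]1[O:6][N:5]=[N:8][CH2:2]1`

The two reactions shown share their class: either one, taken from left to right as drawn, is a 1,3-dipolar cycloaddition of nitrous oxide to an alkene.

Same in both members: the left-hand side holds nitrous oxide, with O6 and N8 at its two ends and N5 between them, plus an alkene whose double bond joins C9 to C2. The right-hand side of each is a single molecule, a ring of five atoms running O6, N5, N8, C2, C9. The ring has two bonds the left-hand side lacks: O6-C9 forms and N8-C2 forms. O6-N5 drops to a single bond, and C9-C2 drops to a single bond. The formal charges on N5 and N8 are gone on the right-hand side. The changed group sits on C9: in the isopropoxy member it is an isopropoxy group, attached through its oxygen, and in the cyclopropyl member a cyclopropyl ring, attached through one ring carbon. On both sides of each reaction that group stands directly on C9, an atom whose bonds change.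

A difference of 1.0 kcal/mol or less is too close to call; above that, the lower reaction energy is the more negative or less positive one; the structures of reactants and products were optimised once, at B3LYP-D3(BJ)/def2-SVP, and both levels use them; one definition serves both members: right-hand side less left-hand side, taken between the separate, relaxed molecules of the two sides; gas phase and electronic energy are common to the four reaction energies.

The reaction energies at B3LYP/def2-SVP are -7.8 kcal/mol (the isopropoxy member) and -4.1 kcal/mol (the cyclopropyl member): a difference of 3.7 kcal/mol, and the isopropoxy member lies lower.

At B3LYP-D3(BJ)/def2-SVP the isopropoxy member shows a reaction energy of -10.9 kcal/mol, the cyclopropyl member one of -8.5 kcal/mol: the isopropoxy member is lower in reaction energy by 2.4 kcal/mol.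

On paper, the cyclopropyl member's reaction forwards and the isopropoxy member's backwards add up to an exchange, whose energy is the cyclopropyl member's reaction energy less the isopropoxy member's.

As the level changes, the isopropoxy member's reaction energy shifts by -3.1 kcal/mol, the cyclopropyl member's by -4.4 kcal/mol; the difference reads +3.7 kcal/mol at B3LYP/def2-SVP and +2.4 kcal/mol at B3LYP-D3(BJ)/def2-SVP and so changes by 1.3 kcal/mol.

In this class, where 107 pairs of 124 reactions are counted, a pair's difference changes by a median of 0.5 kcal/mol, against 5.0 kcal/mol for a reaction energy alone, both as sizes; in eight pairs out of ten the change is 0.8 kcal/mol or less; a lower member can be named at B3LYP/def2-SVP in 79 pairs: at B3LYP-D3(BJ)/def2-SVP the same member is lower in 71, the other in none, and the call is too close in 8; this pair is part of that count.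

Looking ahead to the next pair of this class, carry the difference at B3LYP/def2-SVP over unchanged; eight times out of ten the difference at B3LYP-D3(BJ)/def2-SVP lies within 0.8 kcal/mol of that; in 71 of the 79 ranked pairs the lower member stays the same; one reaction energy alone shifts by 5.0 kcal/mol in the median, at least double the 0.5 kcal/mol of a difference; the 0.8 kcal/mol reflects how the differences scatter, not how accurate either level is.

The rule, applied to this pair, misses by 1.3 kcal/mol, outside the 0.8 kcal/mol allowed; the isopropoxy member stays the lower member, at B3LYP/def2-SVP and at B3LYP-D3(BJ)/def2-SVP.

How often such an estimate holds was counted on some computed cases of the class; for further cases it may hold less often.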